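In `Br[C:4]#[N+:6][O-:2]` the carbon C4 carries a bromine atom and is joined to N6, which bears the formal positive charge next to the negatively charged O2. In `CO[C:3]1=[CH:1]C(=O)CCC1` the ring carbon C3 carries a methoxy group, and its neighbour C1 bears one hydrogen and sits beside the ring ketone. To reach `CO[C@@:3]12CCCC(=O)[C@@H:1]1[C:4](Br)=[N:6][O:2]2`, C4-C1 forms and O2-C3 forms, so a ring of five atoms is joined onto the carbocycle. In that product C3 holds two oxygen atoms.

The forecaster reasoned that the methoxy group pushes electron density toward C1 while the ketone pulls at that end. It reasoned that the dipole should be electrophilic at its brominated carbon and nucleophilic at its oxygen, so that the two partners would pair well. The forecaster expected this pairing and an uneven closing of the two bonds to keep the climb low, although the substituted ring alkene and the new quaternary centre should add some cost. For the energy released, the forecaster argued that exchanging pi bonds for sigma bonds should pay strongly, and that the lost conjugation of the enone and the fused ring would take some of this back.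

An energy needs a convention: barriers are counted from the separated molecules; unless something else is named they are given in electronic energy, in the gas phase, at ωB97M-V/def2-TZVP//B3LYP-D3(BJ)/def2-SVP. On the height of the saddle point, the blind forecast of 12.0 kcal/mol for the barrier in electronic energy above the separated molecules at ωB97M-V/def2-TZVP//B3LYP-D3(BJ)/def2-SVP in the gas phase was 1.6 kcal/mol too high, which counts as a hit. The blind forecast of -40.0 kcal/mol for the reaction energy in electronic energy between the separate, relaxed molecules of the two sides at ωB97M-V/def2-TZVP//B3LYP-D3(BJ)/def2-SVP in the gas phase was 11.5 kcal/mol too high.

The same saddle point carries other values at other levels of theory: the barrier in electronic energy above the separated molecules in the gas phase, always with the saddle point and the minima on both sides as optimised at B3LYP-D3(BJ)/def2-SVP, comes to 5.3 kcal/mol at B3LYP-D3(BJ)/def2-SVP, 8.7 kcal/mol at M06-2X/6-31G(d), 13.3 kcal/mol at M06-2X/def2-TZVP and 10.4 kcal/mol at ωB97M-V/def2-TZVP. Against the geometry's own level, going from B3LYP-D3(BJ)/def2-SVP to M06-2X/6-31G(d)//B3LYP-D3(BJ)/def2-SVP, in electronic energy in the gas phase, raises the barrier, counted from the separated molecules, by 3.4 kcal/mol. With the other basis, going from B3LYP-D3(BJ)/def2-SVP to M06-2X/def2-TZVP//B3LYP-D3(BJ)/def2-SVP, in electronic energy in the gas phase, raises the barrier, counted from the separated molecules, by 8.0 kcal/mol.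

The medium comes next. For acetonitrile, going from the gas phase to a conductor-like polarizable continuum model of acetonitrile at B3LYP-D3(BJ)/def2-SVP, in electronic energy, raises the barrier, counted from the separated molecules, by 2.3 kcal/mol, and going from the gas phase to the SMD (solvation model based on density) continuum model of acetonitrile at B3LYP-D3(BJ)/def2-SVP, in electronic energy, raises the barrier, counted from the separated molecules, by 1.6 kcal/mol. For toluene, going from the gas phase to a conductor-like polarizable continuum model of toluene at B3LYP-D3(BJ)/def2-SVP, in electronic energy, raises the barrier, counted from the separated molecules, by 1.2 kcal/mol, and going from the gas phase to the SMD (solvation model based on density) continuum model of toluene at B3LYP-D3(BJ)/def2-SVP, in electronic energy, raises the barrier, counted from the separated molecules, by 1.7 kcal/mol.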